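Which bonds have to be made and broken in `C[Si](C)(C)O[C:8]([CH2:5][SiH:7](C)C)=[O:4]>>C[Si](C)(C)O[C:8](=[CH2:5])[O:4][SiH:7](C)C`?

Si7-O4 forms and Si7-C5 breaks. These two are the bonds that the silicon atom exchanges: one new bond at oxygen, one lost at carbon. The two atoms between them answer in the same step: C5-C8 rises to a double bond, and C8-O4 drops to a single bond.

As drawn, from left to right, this step is a 1,3-shift of a silyl group from carbon to oxygen.

What is the molecule on the left? It is a silyl ester. C8 is the carbonyl carbon, joined by a double bond to O4 and by single bonds to C5 and to a second oxygen, and that second oxygen carries a trimethylsilyl group. C5 is a methylene carbon standing between C8 and Si7. Si7 bears two methyl groups and one hydrogen besides its bond to C5.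

What is the molecule on the right? C5 is now a methylene end, joined to C8 by a double bond. C8 carries two oxygens, and each of them carries a silyl group: O4 holds the dimethylsilyl group with Si7, and the other oxygen still holds its trimethylsilyl group. The product is a ketene acetal, an isomer of the ester, and neither structure carries a formal charge.

How many atoms take part? Four: Si7 travels from one end of the three-atom chain C5, C8, O4 to the other end.

What do the reacting atoms bear that comes through unchanged? Si7 takes its two methyl groups and its hydrogen along from C5 to O4. C5 keeps its two hydrogens, and these are its only substituents apart from C8 and the silyl group. C8 keeps the trimethylsilyloxy group, which stands next to the migrating silicon's path as a bystander: none of its bonds is among those that change. The molecule thus holds two silicon atoms, and one of them moves.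

Counted from the minimum at the reactant end of the path, the energies are electronic, at B3LYP-D3(BJ)/def2-SVP in the gas phase; how far a bond has come is measured by the share made of its change in Wiberg bond order from end to end of the path. 38.3 kcal/mol is the barrier, +6.4 kcal/mol the reaction energy. The saddle point in numbers: Si7-O4 1.93 Å (bond order 0.43) and Si7-C5 2.32 Å (bond order 0.37). 56%: so far, on the mean, the two forming and breaking bonds have come at the saddle point; over 136 steps of the class, computed alike, the median is 54%, and the middle eight tenths run from 52% to 55%: this step lies at the upper edge of that span, within a point of its end. Up to a reaction energy of -7.9 kcal/mol, their median, these steps make up the more downhill half, with saddle points at a median of 53%; the other half at 54%: within a point of each other: in this class the two halves do not part; this step is of the less downhill half. Beside two other classes computed alike, from the most downhill on, each with its median reaction energy and the median of how far the bonds have come at its saddle points: 47 steps of the kind a 1,3-dipolar cycloaddition of a nitrile imine to a nitrile: -78.0 kcal/mol, 17%; 251 steps of the kind a [2+2] cycloaddition of two ketenes to a 4-alkylidene beta-lactone (the diketene type): -30.7 kcal/mol, 33%; this step's own class, 136 steps: -7.9 kcal/mol, 54%. On a next step of this step's class allow for 2 points to either side of the class's median: eight of ten or more of its steps lie within that.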